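The 3-chlorophenyl member: `C[CH2:5][OH:6].Clc1cccc(C[CH:8]=[O:1])c1>>C[CH:5]=[O:6].Clc1cccc(C[CH2:8][OH:1])c1`. The 1,3-dioxolan-2-yl member: `C[CH2:5][OH:6].C1COC(C[CH:8]=[O:1])O1>>C[CH:5]=[O:6].C1COC(C[CH2:8][OH:1])O1`. One class holds both reactions shown: taken from left to right as drawn, either one is an uncatalysed transfer of two hydrogens from an alcohol to a carbonyl group.

Same in both: the alcohol `C[CH2:5][OH:6]` stands on the left-hand side, and the aldehyde `C[CH:5]=[O:6]` stands on the right-hand side. Its partner on the left-hand side is the aldehyde `[O:1]=[CH:8]Cc1cccc(Cl)c1` in the 3-chlorophenyl member and the aldehyde `[O:1]=[CH:8]CC1OCCO1` in the 1,3-dioxolan-2-yl member. On the right-hand side, the partners are the alcohols `[OH:1][CH2:8]Cc1cccc(Cl)c1` and `[OH:1][CH2:8]CC1OCCO1`, in that order. Keep the labels straight: C5 and O6 are the carbon and oxygen of the alcohol's reacting end, and C8 and O1 are the carbonyl carbon and oxygen of the varied aldehyde. The labels mean the same in both members. New on the right-hand side are H5-C8 and H6-O1. Gone from the left-hand side are H5-C5 and O6-H6. C5-O6 rises to a double bond, and C8-O1 drops to a single bond.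

The one changed group hangs on the methylene carbon bonded to C8, on both sides of the arrow. That puts it on a neighbour: it is not on an atom whose bonds change but on the carbon next to one. In the 3-chlorophenyl member it is a six-membered carbon ring bearing chlorine at the meta position. In the 1,3-dioxolan-2-yl member it is a five-membered ring of three carbons and two oxygens, joined through the carbon between the two oxygens.

Two reaction energies within 1.0 kcal/mol of each other are too close to call; otherwise the more negative one is named as the lower; structures are not part of the comparison: reactants and products are those optimised at B3LYP-D3(BJ)/def2-SVP for both levels; neither the kind of energy nor the medium changes: each number is an electronic reaction energy in the gas phase; both reaction energies are defined alike: the difference between the separate, relaxed molecules of the two sides, with the left-hand side subtracted. The 3-chlorophenyl member has a reaction energy of -2.3 kcal/mol at B3LYP/def2-SVP, the 1,3-dioxolan-2-yl member one of -4.3 kcal/mol; the difference comes to 2.0 kcal/mol, and the lower value belongs to the 1,3-dioxolan-2-yl member. The reaction energies at B3LYP-D3(BJ)/def2-SVP are -3.0 kcal/mol (the 3-chlorophenyl member) and -4.6 kcal/mol (the 1,3-dioxolan-2-yl member); the two differ by 1.6 kcal/mol, with the 1,3-dioxolan-2-yl member the lower. The difference, the 1,3-dioxolan-2-yl member's reaction energy less the 3-chlorophenyl member's, is itself a reaction energy: that of a formal exchange, the 1,3-dioxolan-2-yl member's reaction run forwards and the 3-chlorophenyl member's run backwards. As the level changes, the 3-chlorophenyl member's reaction energy shifts by -0.7 kcal/mol, the 1,3-dioxolan-2-yl member's by -0.3 kcal/mol; the difference was -2.0 kcal/mol and becomes -1.6 kcal/mol: a change of 0.4 kcal/mol. From 225 reactions of this class 249 pairs were formed and counted: the median sizes are 0.6 kcal/mol for the shift of a reaction energy and 0.2 kcal/mol for the change of a difference; in eight pairs out of ten the change stays at 0.4 kcal/mol or less; 162 pairs can be ranked at B3LYP/def2-SVP, and at B3LYP-D3(BJ)/def2-SVP the ranking is unchanged in 152, reversed in none and lost, as too close, in 10; this pair is part of that count. Given a further pair from this class, estimate the difference at B3LYP-D3(BJ)/def2-SVP by the one at B3LYP/def2-SVP; eight times out of ten the two lie within 0.4 kcal/mol; the ranking is kept in 152 of 162 ranked pairs; for a single reaction energy the median shift is 0.6 kcal/mol, two times the difference's 0.2 kcal/mol or more; the accuracy of either level is not what these counts test. This pair: a change of 0.4 kcal/mol in the difference, within the 0.4 kcal/mol that covers eight pairs in ten; the 1,3-dioxolan-2-yl member stays the lower member, at B3LYP/def2-SVP and at B3LYP-D3(BJ)/def2-SVP.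

How often such an estimate holds was counted on some computed cases of the class; for further cases it may hold less often.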